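`COC(=O)[C:1]1=[C:8](OC)[N:9](C)[C:5](=[O:10])[C:6]1=[O:3]`

Start with what is drawn, and you will find a ring of five atoms: C1, C8, N9, C5 and C6. What sits on them? C1 carries an ester group, C8 a methoxy group and N9 a methyl group, while C5 and C6 are neighbouring ring carbonyl carbons, with O10 on C5 and O3 on C6. Here is the reaction as drawn: `COC(=O)[C:1]1=[C:8](OC)[N:9](C)[C:5](=[O:10])[C:6]1=[O:3]>>COC(=O)[C:1](/[C:8](OC)=[N:9]/C)=[C:6]=[O:3].[C-:5]#[O+:10]`. The step drawn here, read from left to right, is a loss of carbon monoxide from a pyrrole-2,3-dione to an imidoylketene.

Which bonds go? N9-C5 and C5-C6 break, so C5 leaves with O10 as carbon monoxide. In the open chain, N9-C8 rises to a double bond, C6-C1 rises to a double bond and C1-C8 drops to a single bond, while in the carbon monoxide C5-O10 rises to a triple bond.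

What should that cost? The forecaster thought the substituents should help moderately. The methoxy group on C8 should assist N9 in releasing C5, and the ester group on C1 should stabilise the ketene end. The forecaster reasoned that two bonds must loosen and that the cyclic amide conjugation would be lost. For the whole step, the forecaster reasoned that carbon monoxide, the ketene and the imine would give back less energy than was spent. It expected the conjugation of the open product to temper this.

How high is the barrier, then? First, the convention: energies are given in electronic energy at ωB97M-V/def2-TZVP//B3LYP-D3(BJ)/def2-SVP in the gas phase, unless something else is named, and a barrier is counted from the reactant at its lowest located minimum. The calculation finds a barrier of 43.3 kcal/mol in electronic energy above the reactant at its lowest located minimum at ωB97M-V/def2-TZVP//B3LYP-D3(BJ)/def2-SVP in the gas phase. The blind forecast of 31.0 kcal/mol for the barrier in electronic energy above the reactant at its lowest located minimum at ωB97M-V/def2-TZVP//B3LYP-D3(BJ)/def2-SVP in the gas phase came out 12.3 kcal/mol too low.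

You can now walk through the kinds of energy. Next comes a barrier of 39.9 kcal/mol in electronic energy with zero-point energy above the reactant at its lowest located minimum at ωB97M-V/def2-TZVP//B3LYP-D3(BJ)/def2-SVP in the gas phase. Enthalpy brings you to a barrier of 40.6 kcal/mol in enthalpy above the reactant at its lowest located minimum at ωB97M-V/def2-TZVP//B3LYP-D3(BJ)/def2-SVP in the gas phase. The harmonic treatment then yields a barrier of 38.9 kcal/mol in free energy (harmonic, 1 atm) above the reactant at its lowest located minimum at ωB97M-V/def2-TZVP//B3LYP-D3(BJ)/def2-SVP in the gas phase.

What does the treatment of low modes after Grimme do? It gives each vibration an entropy between that of a harmonic oscillator and that of a free rotor, and the softer the vibration, the closer to the rotor. With that treatment you reach a barrier of 39.2 kcal/mol in free energy (low modes after Grimme, 1 atm) above the reactant at its lowest located minimum at ωB97M-V/def2-TZVP//B3LYP-D3(BJ)/def2-SVP in the gas phase. Now the standard state: the two treatments give a barrier of 38.9 kcal/mol in free energy (harmonic, 1 M) above the reactant at its lowest located minimum at ωB97M-V/def2-TZVP//B3LYP-D3(BJ)/def2-SVP in the gas phase and a barrier of 39.2 kcal/mol in free energy (low modes after Grimme, 1 M) above the reactant at its lowest located minimum at ωB97M-V/def2-TZVP//B3LYP-D3(BJ)/def2-SVP in the gas phase.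

From where is the count made? The other starting point carries a barrier of 43.3 kcal/mol in electronic energy above the minimum at the reactant end of the path at ωB97M-V/def2-TZVP//B3LYP-D3(BJ)/def2-SVP in the gas phase.

Where does the step lead? The path ends with a reaction energy of 28.0 kcal/mol in electronic energy between the minima at the two ends of the path at ωB97M-V/def2-TZVP//B3LYP-D3(BJ)/def2-SVP in the gas phase. The calculation also has a reaction energy of 37.7 kcal/mol in electronic energy between the minima at the two ends of the path at B3LYP-D3(BJ)/def2-SVP in the gas phase. The step shows a reaction energy of 30.4 kcal/mol in electronic energy between the separate, relaxed molecules of the two sides at ωB97M-V/def2-TZVP//B3LYP-D3(BJ)/def2-SVP in the gas phase. The blind forecast of 8.0 kcal/mol for the reaction energy in electronic energy between the separate, relaxed molecules of the two sides at ωB97M-V/def2-TZVP//B3LYP-D3(BJ)/def2-SVP in the gas phase came out 22.4 kcal/mol too low.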